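The forecaster saw the structures and the bonds that change, and it knew the level and the medium. It saw no number from the calculation. So I start where it started, with the drawing.

The reactant is `O=CC1C[CH:5]1[C:6](=O)[OH:4]`. A ring of three carbons carries an aldehyde group on one carbon and a carboxyl group on C5, its neighbour. The carboxyl carbon is C6. The products are `O=CC1C[CH2:5]1` and `O=[C:6]=[O:4]`, which is carbon dioxide. That fixes the bookkeeping. C5-H4 forms. O4-H4 breaks. C5-C6 breaks. C6-O4 gains double-bond character. H4 has to travel from O4 to C5 while C6 departs from the ring.

Now the forecaster's reasoning. The forecaster pictured a single cyclic transition state with a ring of four atoms. It reasoned that such a four-center transfer would be costly, with poor orbital overlap and a strongly bent geometry. It reasoned that extra s-character at C5 would strengthen both the bond to C6 and the new bond to H4, and that the two effects would roughly cancel. The forecaster judged the aldehyde group a spectator because it should be unable to stabilise charge at C5. The forecaster expected C5-C6 to be substantially elongated at the transition state, and it expected H4 to sit roughly midway between O4 and C5. The forecaster concluded that the transition state would be central. The forecaster guessed one value for the barrier and one each for C5-C6 and C5-H4.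

I have the forecast. I go to the calculation and fix my terms: energies are given in electronic energy at ωB97M-V/def2-TZVP//B3LYP-D3(BJ)/def2-SVP in the gas phase, unless something else is named, and a barrier is counted from the minimum at the reactant end of the path.

How many stages does the path have? The path runs in one stage. I settle the two ends of the path next, and I find a reaction energy of -9.7 kcal/mol in electronic energy between the minima at the two ends of the path at ωB97M-V/def2-TZVP//B3LYP-D3(BJ)/def2-SVP in the gas phase.

How high is the climb between them? The calculation gives a barrier of 69.4 kcal/mol in electronic energy above the minimum at the reactant end of the path at ωB97M-V/def2-TZVP//B3LYP-D3(BJ)/def2-SVP in the gas phase. The blind forecast of 72.0 kcal/mol for the barrier in electronic energy above the minimum at the reactant end of the path at ωB97M-V/def2-TZVP//B3LYP-D3(BJ)/def2-SVP in the gas phase lies 2.6 kcal/mol over the calculated value.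

Next, geometry. I take the bond that ties the carboxyl group to the ring. The acid has a C5-C6 distance of 1.50 Å at the reactant end of the path. The optimised saddle point has a C5-C6 distance of 1.83 Å at the transition state. The forecast of 2.10 Å for C5-C6 is 0.27 Å longer than the calculated value.

I move on to the new bond at C5. The path ends with a C5-H4 distance of 1.09 Å at the product end of the path. The saddle point carries a C5-H4 distance of 1.29 Å at the transition state. The forecast of 1.45 Å for C5-H4 is 0.16 Å longer than the calculated value.

One distance remains, the bond that H4 gives up. The reactant has an O4-H4 distance of 0.97 Å at the reactant end of the path. The saddle point has an O4-H4 distance of 1.37 Å at the transition state.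

Distances are done. I want bond orders now, and I define them: bond orders are Wiberg bond orders in the IAO basis and charges are IAO charges, at B3LYP-D3(BJ)/def2-SVP. At the saddle point I read a C5-H4 bond order of 0.41 at the transition state, an O4-H4 bond order of 0.27 and a C5-C6 bond order of 0.51. The bond order of O4-H4 at the transition state, 0.27, is smaller than that of C5-C6, 0.51. The carboxyl side needs a look too, and there the computed structure has a C6-O4 bond order of 1.42 at the transition state.

Charges next, each atom beside its own starting value. The calculation puts -0.18 e on C5 at the reactant end of the path, and then -0.33 e on C5 at the transition state. For the travelling atom I note 0.36 e on H4 at the reactant end of the path, and then 0.34 e on H4 at the transition state.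

How far has each bond come? C5-H4 has made 43% of its change in bond order. O4-H4 has made 68% of its change in bond order. C5-C6 has made 48% of its change in bond order. On average the three forming and breaking bonds stand at 53% of their change in bond order. The same structure has a synchronicity of 0.85 at the transition state. That leaves its overall look. The blind forecast that the transition state would be central holds: this is a central transition state.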